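The question is how high the barrier of the step `C=C[N:7]=[N+:6]=[N-:2].CC(C)O[CH:4]=[C:9](C)C>>C=C[N:7]1[N:6]=[N:2][C:9](C)(C)[C@H:4]1OC(C)C` stands, how long its two forming bonds are at the transition state, and where on the path that transition state lies.

On seeing the structures, the forecaster thought that the electronic match between the two molecules would control which new bond leads. As drawn, from left to right, this step is a 1,3-dipolar cycloaddition of an azide to an alkene. Partner A is `C=C[N:7]=[N+:6]=[N-:2]`, which bears N2, N6 and N7, and partner B is `C[C:9](C)=[CH:4]OC(C)C`, which bears C4 and C9. Partner A is a chain of three nitrogens, with the vinyl group on N7, the formal positive charge on N6 and the formal negative charge on N2. Partner B has a double bond between C4 and C9, with the isopropoxy group on C4 and two methyl groups on C9. As drawn, N7-C4 forms and N2-C9 forms. N7-N6 drops to a single bond, and C4-C9 drops to a single bond. The product ring holds N7, N6, N2, C9 and C4, five atoms in all.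

The forecaster reasoned that the isopropoxy oxygen would push electron density onto C9. It reasoned that N2 would be the electrophilic end of the azide, so the N2-C9 interaction should be the dominant one. One would then expect N2-C9 to be the more developed bond, while N7-C4 should trail and stay long. The forecaster reasoned that the vinyl group would dampen the nucleophilicity of N7, and it expected this to reinforce the lag of N7-C4. The two methyl groups on C9 were expected to stretch N2-C9 a little and to add to the barrier. The forecaster judged that the favourable pairing would have to be balanced against those methyl groups and the vinyl group, and it reasoned that the barrier would come from that balance. Neither new bond should be close to complete at the transition state, and the reactant pi systems should be only partly disrupted. The forecaster concluded that the transition state would be central.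

Now to the calculation, starting with the climb to the transition state. Unless something else is named, barriers are counted from the separated molecules and given in electronic energy, in the gas phase, at ωB97M-V/def2-TZVP//B3LYP-D3(BJ)/def2-SVP. The calculation arrives at a barrier that comes to 18.4 kcal/mol above the separated molecules, in electronic energy at ωB97M-V/def2-TZVP//B3LYP-D3(BJ)/def2-SVP in the gas phase. The blind forecast of 18.0 kcal/mol for the barrier in electronic energy above the separated molecules at ωB97M-V/def2-TZVP//B3LYP-D3(BJ)/def2-SVP in the gas phase proved 0.4 kcal/mol too low, which counts as a hit. For the step as a whole, the energy balance is a reaction energy of -35.0 kcal/mol between the separate, relaxed molecules of the two sides, in electronic energy at ωB97M-V/def2-TZVP//B3LYP-D3(BJ)/def2-SVP in the gas phase.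

The geometry of the saddle point is the next part of the answer. The optimised structure has N2-C9 measuring 2.02 Å at the transition state. The forecast of 2.08 Å for N2-C9 proved 0.06 Å too long, which counts as a hit. The second new bond appears as N7-C4 measuring 2.32 Å. The forecast of 2.40 Å for N7-C4 proved 0.08 Å too long, which counts as a hit. In the finished ring the same two bonds show N2-C9 measuring 1.49 Å at the product end of the path and N7-C4 measuring 1.45 Å.

The frontier orbitals of the two molecules belong in the answer as well. Partner A has the HOMO of partner A at -6.6 eV at B3LYP-D3(BJ)/def2-SVP and the LUMO of partner A at -1.1 eV at B3LYP-D3(BJ)/def2-SVP. Partner B has the HOMO of partner B at -5.6 eV at B3LYP-D3(BJ)/def2-SVP and the LUMO of partner B at 1.0 eV at B3LYP-D3(BJ)/def2-SVP. The gap from the HOMO of partner B to the LUMO of partner A at B3LYP-D3(BJ)/def2-SVP, 4.5 eV, is smaller than the gap from the HOMO of partner A to the LUMO of partner B at B3LYP-D3(BJ)/def2-SVP, 7.6 eV.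

What remains is the electronic state of the saddle point. By bond order is meant the Wiberg bond order in the IAO basis, by charge the IAO charge, at B3LYP-D3(BJ)/def2-SVP. How much charge has crossed between the two molecules? Partner B has given up 0.26 e of charge at the transition state, and partner A has taken up 0.26 e of charge at the transition state.

How far have the bonds come? The new bonds appear as N2-C9 with a bond order of 0.42 at the transition state and N7-C4 with a bond order of 0.23. Among the bonds already present in the two molecules, the structure shows N7-N6 with a bond order of 1.34, C4-C9 with a bond order of 1.38 and N6-N2 with a bond order of 2.03. Measured along the path, N2-C9 stands at 43% of its change in bond order, and N7-C4 stands at 24% of its change in bond order. The two forming bonds have made 34% of their change in bond order on average. The pair of new bonds shows a synchronicity of 0.71 at the transition state. The path has a single stage, and along the path N2-C9 changes before N7-C4. As to where the transition state stands on that path, the blind forecast that the transition state would be central does not hold: this is an early transition state.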